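`O=[N+]([O-])c1ccc([C:4]#[N+:8][O-:5])cc1.COC(=O)[C:7]#[C:6]C(F)(F)F`

The bonds to make are C4-C7 and O5-C6, and the two multiple bonds that give up order are C4-N8 and C7-C6, all read off this reaction: `O=[N+]([O-])c1ccc([C:4]#[N+:8][O-:5])cc1.COC(=O)[C:7]#[C:6]C(F)(F)F>>COC(=O)[c:7]1[c:4](-c2ccc([N+](=O)[O-])cc2)[n:8][o:5][c:6]1C(F)(F)F`. The step drawn here, read from left to right, is a 1,3-dipolar cycloaddition of a nitrile oxide to an alkyne.

The nitrile oxide is a three-atom unit of C4, N8 and O5. As drawn, C4 and N8 share a triple bond, N8 carries a positive formal charge, and O5 carries a negative one. C4 bears a benzene ring with a nitro group in the para position to C4, and the atoms of that ring and of the nitro group keep their bonds as drawn.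

The alkyne is a two-carbon unit with a different group at each end. C7 bears a methyl ester group, attached through the carbonyl carbon of the ester, and C6 bears a trifluoromethyl group. Neither alkyne carbon carries a hydrogen.

The drawing joins the two partners in one definite way. C4, the carbon end of the nitrile oxide, pairs with C7, the alkyne carbon bearing the ester. O5, the oxygen end, pairs with C6, the alkyne carbon bearing the trifluoromethyl group. C4-C7 forms as a new carbon-carbon bond and O5-C6 as a new carbon-oxygen bond. In a Kekulé drawing of the product, C4-N8 drops to a double bond and C7-C6 drops to a double bond. No atom is lost from either partner. The product is an isoxazole, a new five-membered ring with the nitrophenyl group on C4, the ester on C7 and the trifluoromethyl group on C6, and the formal charges on N8 and O5 are gone.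

Gas phase, electronic energies, barriers from the separated molecules; the geometries come from B3LYP-D3(BJ)/def2-SVP. This step's barrier is 11.7 kcal/mol at M06-2X/def2-TZVP and 8.0 kcal/mol at ωB97M-V/def2-TZVP: it moves by -3.7 kcal/mol. In its class, 111 steps computed alike, the same change comes to -2.9 kcal/mol in the median and to between -3.8 kcal/mol and -1.5 kcal/mol in eight of ten: this step lies inside that span. In eight of ten or more of these steps the class's median, added to the barrier at M06-2X/def2-TZVP, gave the barrier at ωB97M-V/def2-TZVP to within 1.4 kcal/mol: on a next step of the class computed alike allow for that much. This step's own sum, 8.8 kcal/mol, misses its barrier at ωB97M-V/def2-TZVP by 0.8 kcal/mol: within the allowance; taken as it is, the barrier at M06-2X/def2-TZVP misses that at ωB97M-V/def2-TZVP by 3.7 kcal/mol; this step is one of the 111 steps counted.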